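The problem as it is set: the single molecule `C=C(NC=O)C(C)=O` rearranges as `C=[C:8](N[CH:5]=[O:7])[C:4](C)=O>>C=[C:8]1N[CH:5]1[O:7][C:4](C)=O`. How high is the barrier of this step, and which of the two forming bonds, C8-C5 or C4-O7, is further along at the transition state? On the convention wanted: what follows is electronic energy at B3LYP-D3/TZVP in the gas phase wherever nothing else is named, with each barrier counted from the reactant as the data set optimised it on its own. The energies are the RGD1 data set's own, at B3LYP-D3/TZVP; the set assigned the saddle point to this reaction with a trained classifier and reports no path followed from it at a DFT level; bond orders and charges are ours, at B3LYP-D3(BJ)/def2-SVP on the data set's geometries.

What has to be known before any number? Only what the drawings show. In the reactant C8 carries a terminal methylene group, the acetyl carbon C4, and a nitrogen that holds the formyl group made of C5 and O7. In the product C8, the nitrogen and C5 make a ring of three atoms, and O7 sits between C5 and C4. So C4-C8 breaks, C4-O7 forms and C8-C5 forms, while C5-O7 drops to a single bond. The reacting atoms C8, C4, O7 and C5 make a ring of four atoms at the transition state.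

How high would one put the barrier from the drawings alone? The forecaster reasoned that a four-centre shift of an acyl group from carbon to oxygen should suffer from poor orbital alignment. It reasoned that the small ring of the product should leave the step without thermodynamic pull. On the other side the forecaster thought that the nitrogen could help by donating toward C5, and that C4 should accept O7 willingly. What does the product side cost? The calculation gives a reaction energy of 43.2 kcal/mol in electronic energy at B3LYP-D3/TZVP in the gas phase (between the molecules of the two sides, each as the data set optimised it on its own). For the climb itself it gives a barrier of 99.2 kcal/mol in electronic energy at B3LYP-D3/TZVP in the gas phase (above the reactant as the data set optimised it on its own). On the height of the barrier: the blind forecast of 58.0 kcal/mol for the barrier in electronic energy at B3LYP-D3/TZVP in the gas phase (above the reactant as the data set optimised it on its own) came out 41.2 kcal/mol too low. For the way back the calculation gives a reverse barrier of 56.0 kcal/mol in electronic energy at B3LYP-D3/TZVP in the gas phase (above the product as the data set optimised it on its own).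

How far apart are the atoms at the saddle point? The forecaster expected the breaking bond and the new carbon-carbon bond to be stretched to about the same degree. It thought that the ring closure should be the less complete of the two, so the new bond was guessed somewhat longer. The geometry of the calculation shows 1.65 Å for C8-C5 and 1.82 Å for C4-O7 and 1.98 Å for C4-C8 at the transition state. For the ring-closing bond, the forecast of 2.12 Å for C8-C5 came out 0.47 Å too long. For the breaking bond, the forecast of 2.05 Å for C4-C8 came out 0.07 Å too long, which counts as a hit.

Distances of unlike bonds do not answer the second question by themselves, so what measure does? A note on that measure: bond orders are Wiberg bond orders in the IAO basis and charges are IAO charges, at B3LYP-D3(BJ)/def2-SVP on the data set's geometries. For the two forming bonds, the bond order of C8-C5 at the transition state, 0.58, is larger than that of C4-O7, 0.42. Set against each bond's own change between reactant and product, C8-C5 stands at 59% of its change in bond order at the transition state, and C4-O7 stands at 39% of its change in bond order. The breaking bond has its own figure: C4-C8 stands at 61% of its change in bond order. The carbonyl bond of the formyl group shows a C5-O7 bond order of 1.26. Where does that place the saddle point between the two sides? By these shares, on average the three forming and breaking bonds stand at 53% of their change in bond order, and the transition state is central.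

In short: a barrier of 99.2 kcal/mol in electronic energy at B3LYP-D3/TZVP in the gas phase (above the reactant as the data set optimised it on its own); C8-C5 further along than C4-O7 at the transition state.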